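I start from the drawing alone: `C[c:8]1[cH:4][cH:2]c(=O)o[cH:7]1.c1csc([C:5]#[CH:1])c1>>C[C:8]1=[CH:4][C@@H:2]2C(=O)O[C@H:7]1[CH:1]=[C:5]2c1cccs1`. The forecaster thought at once that the lactone ring would serve as a four-carbon diene, with C2 and C7 as its ends. The alkyne carbons C1 and C5 would supply the other two atoms.

As drawn, from left to right, this step is a Diels-Alder reaction of a 2-pyrone with an alkyne.

Partner A is `C[c:8]1[cH:4][cH:2]c(=O)o[cH:7]1`, which bears C2, C4, C7 and C8, and partner B is `[CH:1]#[C:5]c1cccs1`, which bears C1 and C5.

I read the drawing before going on. The ring of partner A has six atoms. C2 stands next to the carbonyl carbon, and C7 is bound to the ring oxygen. The methyl group stands on C8. In partner B, C5 carries the thienyl ring and C1 carries a hydrogen. Two bonds form, C2-C5 and C7-C1.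

Now the height of the barrier. The forecaster reasoned that the ring would pay for giving up its delocalization. It judged the thienyl group a weak activator of the alkyne. It concluded that both facts should push the barrier up.

Now the two contacts. The forecaster mistook C7 for the electron-rich end of the diene and C2 for the electron-poor end, though in this pyrone it is the other way round. The forecaster assumed that the thienyl ring would push density toward C5 and leave C1 the accepting end, which is probably mistaken, since a donating ring usually enriches the far carbon, C1. From those assumptions it reasoned that charge matching should draw C7 toward C1. The open end at C1 should also reach C7 with ease, while C5 would have to approach C2 beside the carbonyl. The forecaster concluded that C7-C1 should be the shorter contact at the transition state, and that C2-C5 should be the longer one.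

One question remains, the look of the saddle point. The forecaster pictured both bonds partly formed at typical distances, and it concluded that the transition state would be central.

That is the whole forecast. I turn to the calculation and take one item at a time.

The saddle point carries a single imaginary frequency of 460i cm-1, and the path runs in one stage.

I begin at C7, the ring carbon on the oxygen. The optimised structure has a C7-C1 distance of 1.90 Å at the transition state. The forecast of 2.18 Å for C7-C1 came out 0.28 Å too long.

Now the carbonyl side of the ring. Here the calculation places a C2-C5 distance of 2.93 Å. The forecast of 2.40 Å for C2-C5 came out 0.53 Å too short.

For the other end of the path I note a C7-C1 distance of 1.51 Å at the product end of the path and a C2-C5 distance of 1.54 Å.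

Lengths say where the atoms are. Bond orders are my next stop. How far has each bond come? The bond orders are of Wiberg's kind, in the IAO basis and the charges are IAO charges, at B3LYP-D3(BJ)/def2-SVP. The bond order of C7-C1 at the transition state, 0.52, is larger than that of C2-C5, 0.13. C7-C1 has made 51% of its change in bond order at the transition state, and C2-C5 has made 13% of its change in bond order. On average the two forming bonds stand at 32% of their change in bond order. The blind forecast that the transition state would be central does not hold: the saddle point is early.

The motion at the saddle point comes next. Of the stretching of the two forming bonds in the imaginary mode, C7-C1 makes up 93%. Along the path C7-C1 changes before C2-C5.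

I move to the bonds around the new contacts. In the product C4-C8 and the former triple bond C5-C1 are drawn double, while C2-C4 and C8-C7 are drawn single. At the saddle point the ring shows C4-C8 with a bond order of 1.38 at the transition state, C2-C4 with a bond order of 1.49 and C8-C7 with a bond order of 1.24. The alkyne unit shows C5-C1 with a bond order of 2.31.

What passes between the two molecules? Partner B has given up 0.06 e of charge at the transition state, and partner A has taken up 0.06 e of charge at the transition state. I check the orbitals as well. The gap from the HOMO of partner B to the LUMO of partner A at B3LYP-D3(BJ)/def2-SVP, 4.5 eV, is smaller than the gap from the HOMO of partner A to the LUMO of partner B at B3LYP-D3(BJ)/def2-SVP, 5.2 eV.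

Energies come now. What follows is electronic energy at ωB97M-V/def2-TZVP on geometries from B3LYP-D3(BJ)/def2-SVP in the gas phase wherever nothing else is named, with each barrier counted from the complex of the two partners.

I begin with the cost of reshaping the two molecules. The electronic distortion energy of partner B at B3LYP-D3(BJ)/def2-SVP in the gas phase, 10.2 kcal/mol, is smaller than that of partner A, 19.6 kcal/mol. Against that cost stands an electronic interaction energy of -13.7 kcal/mol between the two distorted partners at the transition state at B3LYP-D3(BJ)/def2-SVP in the gas phase.

Then the two ends of the path, where the calculation has a -33.3 kcal/mol reaction energy in electronic energy between the minima at the two ends of the path at ωB97M-V/def2-TZVP//B3LYP-D3(BJ)/def2-SVP in the gas phase.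

The climb itself remains. Keeping the structures of the saddle point and of the minima on both sides as B3LYP-D3(BJ)/def2-SVP gave them, the barrier in electronic energy above the complex of the two partners in the gas phase is 26.0 kcal/mol at B3LYP-D3(BJ)/def2-SVP, 27.4 kcal/mol at B3LYP-D3(BJ)/def2-TZVP, 31.6 kcal/mol at M06-2X/6-311+G(d,p), 31.0 kcal/mol at ωB97X-D/def2-SVP and 32.6 kcal/mol at ωB97M-V/def2-TZVP. The blind forecast of 28.0 kcal/mol for the barrier in electronic energy above the complex of the two partners at ωB97M-V/def2-TZVP//B3LYP-D3(BJ)/def2-SVP in the gas phase came out 4.6 kcal/mol too low.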